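One bond has to be made and one broken in `C/[N:5]=[CH:2]/[CH:4]=[CH:8]\[O:6][C:3](=O)c1ccco1>>C[N:5](/[CH:2]=[CH:4]\[CH:8]=[O:6])[C:3](=O)c1ccco1`. N5-C3 forms. O6-C3 breaks. The reactant is an open chain of five atoms, N5, C2, C4, C8 and O6, with one double bond between N5 and C2 and another between C4 and C8. N5 is an imine nitrogen and carries a methyl group. C2, C4 and C8 each carry one hydrogen. O6 is the single-bonded oxygen of an ester: it is joined to C3, the carbonyl carbon, which bears a doubly bonded oxygen and a furan ring attached through the ring carbon next to the ring oxygen. Along the chain, N5-C2 drops to a single bond, C2-C4 rises to a double bond, C4-C8 drops to a single bond and C8-O6 rises to a double bond. In the product, N5 is an amide nitrogen bearing the methyl group, C3 and C2, and O6 is the carbonyl oxygen of an aldehyde at C8.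

We have computed 36 reactions of this reaction's class ourselves and counted them into a card (the numbers of one class's reactions, counted together); as drawn, each of them is a 1,5-shift of an acyl group from oxygen to nitrogen; without exception they start from a 3-(methylimino)prop-1-enyl carboxylate, carbonate, carbamate or thiocarbonate, a 3-(methylimino)prop-1-enyl acetate with a group at position 2, a 3-iminoprop-1-enyl acetate with a carbon group other than methyl on nitrogen, or a 3-(methylimino)prop-1-enyl carboxylate with methyl at position 1 (the carbon that bears oxygen) and a carbon group at position 3 (the imine carbon). Electronic energies throughout, at ωB97M-V/def2-TZVP//B3LYP-D3(BJ)/def2-SVP in the gas phase; barriers are measured from the minimum at the reactant end of the path. The card's barriers: median 10.2 kcal/mol; eight in ten from 7.3 kcal/mol to 15.5 kcal/mol. As an estimate for a member left out, the median of the others has a mean absolute error of 2.1 kcal/mol; for 58% of the members it lies within two kcal/mol. This reaction's own estimate, made without it, is 10.3 kcal/mol. 9.1 kcal/mol is the barrier from this reaction's own calculation. The range of eight in ten of the card's barriers has this one inside it. By 1.2 kcal/mol the estimate is too high: a miss smaller than the card's mean error, 2.1 kcal/mol. At the saddle point, eight of ten of the card's reactions show N5-C3 at 1.83 Å to 1.88 Å; estimate 1.84 Å, calculation 1.85 Å; eight of ten of the card's reactions show O6-C3 at 1.50 Å to 1.60 Å; estimate 1.55 Å, calculation 1.53 Å.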